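On the nitrone `C1CC1[N+:6](=[CH2:3])[O-:1]` a cyclopropyl ring sits on N6, the nitrogen with the formal positive charge; next to it stand O1, with the formal negative charge, and C3, a methylene end joined to N6 by a double bond. The alkyne `COC(OC)[C:4]#[CH:7]` carries one hydrogen on its end carbon C7, and on C4 a carbon that bears two methoxy groups and one hydrogen. The product as drawn is `COC(OC)[C:4]1=[CH:7][CH2:3][N:6](C2CC2)[O:1]1`. The step drawn here, read from left to right, is a 1,3-dipolar cycloaddition of a nitrone to an alkyne. Two bonds form. C3-C7 joins the methylene end of the nitrone to the alkyne carbon with the hydrogen. O1-C4 joins the nitrone oxygen to the alkyne carbon with the methoxy-bearing substituent. C3-N6 drops to a single bond, and C7-C4 drops to a double bond. N6 and O1 carry no formal charge in the product, and the new ring as drawn has five atoms. A solvent model enters by single points alone, on the geometries optimised in the gas phase; a barrier is counted from the separated molecules; barriers are told in electronic energy, at B3LYP-D3(BJ)/def2-SVP. This step's barrier stands at 4.5 kcal/mol in the gas phase and at 8.1 kcal/mol in a conductor-like polarizable continuum model of acetonitrile: a change of +3.6 kcal/mol. Looking at all 473 counted steps of this class, the shifts centre on a median of +3.8 kcal/mol, with eight of ten inside +2.3 kcal/mol to +5.1 kcal/mol; this step is one of the counted; it lies within that span. With a further step of the class in view, the barrier in the gas phase plus 3.8 kcal/mol serves as the estimate of the one in the conductor-like model of acetonitrile, plus or minus 1.5 kcal/mol (so far does the span reach from its median); no error of a continuum model is in that margin, only the spread of the shift. This step's barrier by the rule is 4.5 kcal/mol plus 3.8 kcal/mol, which is 8.3 kcal/mol, beside 8.1 kcal/mol computed in the conductor-like model of acetonitrile, and that leaves 0.2 kcal/mol, inside the margin; had nothing been added, 3.6 kcal/mol would lie between the two.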